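In `[CH:3]#[N+:6][CH2-:2].c1ccc(C[CH:5]=[CH2:9])cc1>>c1ccc(C[C@@H:5]2[CH2:2][N:6]=[CH:3][CH2:9]2)cc1`, the reacting atoms C2, C3 and C9 carry hydrogen alone, and C5 carries one hydrogen and a benzyl group. The step drawn here, read from left to right, is a 1,3-dipolar cycloaddition of a nitrile ylide to an alkene. The ylide is a chain of three heavy atoms: C3, a carbon with one hydrogen, is joined by a triple bond to N6, and N6 is joined by a single bond to the methylene carbon C2. N6 carries a formal positive charge and C2 a formal negative charge. The alkene partner is allylbenzene, a phenyl ring linked through one methylene group to C5, which is doubly bonded to the terminal methylene carbon C9. The product side holds one neutral molecule, a five-membered ring with one nitrogen atom and a benzyl substituent. C3-C9 forms as a new bond, joining the hydrogen-bearing end of the carbon-nitrogen triple bond to the terminal alkene carbon. C2-C5 is the other new bond, joining the methylene end of the ylide to the carbon with the benzyl group. C9-C5 drops to a single bond. The triple bond of the ylide appears in the ring as a carbon-nitrogen double bond, and both formal charges are gone. C5 has four different neighbours in the product and is drawn as a stereocentre of one configuration. The geometries come from B3LYP-D3(BJ)/def2-SVP and stay the same at both levels; reaction energies are differences between the separate, relaxed molecules of the two sides; all energies are electronic energies in the gas phase. This step's reaction energy reads -71.1 kcal/mol at B3LYP-D3(BJ)/def2-SVP and -66.5 kcal/mol at B3LYP-D3(BJ)/def2-TZVP; that is a shift of +4.6 kcal/mol. In this class, with 262 steps counted, the shift has a median of +4.9 kcal/mol, eight of ten from +4.1 kcal/mol to +5.8 kcal/mol; this step is among those counted and lies inside that span. As to a further step of the class, add 4.9 kcal/mol to its reaction energy at B3LYP-D3(BJ)/def2-SVP to estimate the one at B3LYP-D3(BJ)/def2-TZVP, usually to within 0.9 kcal/mol, that span's farthest reach from its median; the margin tells how well the one level can stand in for the other in this class, not how accurate either is. This step by the rule: -71.1 kcal/mol plus 4.9 kcal/mol comes to -66.2 kcal/mol, where B3LYP-D3(BJ)/def2-TZVP gives -66.5 kcal/mol, 0.3 kcal/mol away, inside the margin.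

How often such an estimate holds was counted on some computed cases of the class; for further cases it may hold less often.

On the same geometries the more reliable ωB97M-V/def2-TZVP gives this step a reaction energy of -77.0 kcal/mol.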